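Take the reactant end of the path, where every bond still stands as drawn on the left of this reaction: `CC(C)(C)/[CH:2]=[C:9](\F)[C:1](=[OH+])[CH:6]=[CH2:4]>>CC(C)(C)[C@H:2]1[CH2:4][CH+:6][C:1](O)=[C:9]1F`.

The step drawn here, read from left to right, is a Nazarov cyclisation.

What is the molecule at this end? The reactant `CC(C)(C)/[CH:2]=[C:9](\F)[C:1](=[OH+])[CH:6]=[CH2:4]` is an open chain. Its backbone has five carbon atoms: C2 is bonded to C9, C9 to C1, C1 to C6, and C6 to C4. It has three double bonds as drawn: C2 to C9, C1 to its oxygen, and C6 to C4. The oxygen on C1 carries a hydrogen, and the formal positive charge of the molecule is drawn on that oxygen.

What sits on the reacting atoms? C2 bears one hydrogen and a tert-butyl group. C9, its partner in the double bond, bears a fluorine atom and has no hydrogen. C1 stands in the middle of the backbone and bears the oxygen. C6 bears one hydrogen. C4 is a methylene end with two hydrogens. The fluorine and the tert-butyl group therefore stand on neighbouring carbons, at one end of the backbone, and the other end is unsubstituted.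

Which bonds change? The new bond is C4-C2, and it joins the two ends of the backbone. C4-C6 drops to a single bond. C9-C2 drops to a single bond. No bond breaks in this step.

What stands at the other end of the path? The product `CC(C)(C)[C@H:2]1[CH2:4][CH+:6][C:1](O)=[C:9]1F` holds a ring of five carbon atoms. In it, C2 bears the tert-butyl group and its hydrogen, and it is drawn with a defined configuration. C4 is now a methylene group between C2 and C6. C1 bears a hydroxyl group, and a double bond joins it to C9, which keeps the fluorine atom. The formal positive charge is drawn on C6, which keeps its one hydrogen.

How far has the new bond come at the saddle point of this step, and how high is that point?

Energies are electronic, at B3LYP-D3(BJ)/def2-SVP in the gas phase, counted from the minimum at the reactant end of the path; how far a bond has come means the share made of its change in Wiberg bond order between the path's two ends. 14.2 kcal/mol up to the saddle point, -9.6 kcal/mol from end to end of the path. At the saddle point C4-C2 measures 2.18 Å (bond order 0.39). There the forming bond has come 38% of its way; in its class, 48 steps computed alike, the median is 43% and eight of ten lie between 32% and 51%: this step lies inside that span. These steps split at their median reaction energy, -4.2 kcal/mol: the half with the lower reaction energies has its saddle points at a median of 36%, the other half at 48%: in this class the bonds have come less far at the saddle points of the steps with the lower reaction energies; this step is of the half with the lower reaction energies. Taken class by class, 116 classes computed alike: the classes' saddle points lie at a median of 27% in the third with the most downhill median reaction energies (-107.7 kcal/mol to -31.9 kcal/mol), 40% in the middle third, 51% in the third at the uphill end (-6.0 kcal/mol to +37.8 kcal/mol); this step's class, at -4.2 kcal/mol, belongs to the last third; for related steps textbooks know this direction, the more downhill the earlier the saddle point, as the Hammond postulate. Within 11 points of the median of this step's class: there lie eight of ten or more of its steps, and so much a next step of the class has to allow for; less far the lower that next step's reaction energy.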